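Question: how does the cycloaddition of `C=CC(=O)C(C)C` with `C1=CC1` to `CC(C)C1=CC[C@H]2C[C@H]2O1` run along its path, and how high is its barrier?

Read the structures as drawn. In the ketone `CC(C)[C:8]([CH:7]=[CH2:6])=[O:4]`, the carbonyl carbon C8 bears an isopropyl group, the oxygen O4 and the vinyl group made of C7 and the terminal methylene carbon C6. The chain O4, C8, C7, C6 is therefore a four-atom unit with double bonds at either end. In `C1[CH:5]=[CH:9]1`, C5 and C9 are the two doubly bonded carbons of a three-membered ring, and both are joined to the same ring methylene group. In the product, C6-C5 forms and O4-C9 forms, so a six-membered ring with one oxygen closes, fused to the three-membered ring. Within that new ring C7-C8 rises to a double bond. C6-C7 drops to a single bond, C8-O4 drops to a single bond, and C5-C9 drops to a single bond. At the transition state the reacting atoms form a ring of six atoms, and the arrangement is endo.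

From the structures alone, the forecaster reasoned that the three-membered alkene would be a very reactive partner and that the enone would be an activated one. It expected a low barrier for that reason. The forecaster argued that the carbon-carbon contact should be the stronger interaction, and it thought that the carbonyl oxygen would engage only once that contact had developed. The oxygen end was expected to change second. The forecaster pictured no intermediate between the two bond formations, so the path should run in one stage. It reasoned that a low barrier combined with a large release of energy should put the transition state close to the reactant side.

Now the path itself, from the reactant end. For the energies, barriers are counted from the complex of the two partners; unless something else is named they are given in electronic energy, in the gas phase, at B3LYP-D3(BJ)/def2-SVP. For the bonding, the charges are IAO charges and the bond orders are of Wiberg's kind, in the IAO basis. The place to look at is the top of the profile, with both new contacts in view: 37% into the stretch of the path in which the bonds change, the electronic energy at B3LYP-D3(BJ)/def2-SVP in the gas phase stands at 10.5 kcal/mol above the complex of the two partners; C6-C5 is 2.14 Å long (bond order 0.37), O4-C9 is 2.27 Å long (0.21). The climb comes out as a 10.5 kcal/mol barrier in electronic energy above the complex of the two partners at B3LYP-D3(BJ)/def2-SVP in the gas phase. A single-point energy on the same geometry yields a 15.2 kcal/mol barrier in electronic energy above the complex of the two partners at ωB97M-V/def2-TZVP//B3LYP-D3(BJ)/def2-SVP in the gas phase. On the height of the climb, the blind forecast of 11.0 kcal/mol for the barrier in electronic energy above the complex of the two partners at B3LYP-D3(BJ)/def2-SVP in the gas phase lies 0.5 kcal/mol over the calculated value and counts as a hit. Concerning where the top lies, the blind forecast that the transition state would be early holds: judged by how far the bond changes have come, the transition state is early.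

Beyond the top, what remains to be looked at is the oxygen end of the new ring beside the carbon end: 76% into the stretch of the path in which the bonds change, the electronic energy at B3LYP-D3(BJ)/def2-SVP in the gas phase stands at 13.7 kcal/mol below the complex of the two partners; C6-C5 is 1.62 Å long (bond order 0.91), O4-C9 is 1.89 Å long (0.67). The blind forecast that the path would run in one stage holds: the path has a single stage. As for the sequence of the two new bonds, the forecast that C6-C5 would change before O4-C9 along the path has the numbers leaning its way: they put C6-C5 ahead, though not by enough on every measure for a firm call.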